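Two bonds change hands in `C[Si](C)(C)O[C@H:3]([O:7][CH:4]=[CH2:5])[CH:1]=[CH2:6]>>C[Si](C)(C)O/[CH:3]=[CH:1]\[CH2:6][CH2:5][CH:4]=[O:7]`. The reactant is an acetal carbon that carries a trimethylsilyloxy group, a vinyl group and a vinyloxy group; the product is a silyl enol ether joined through two methylene groups to an aldehyde. As drawn, C5-C6 forms between the two terminal methylene carbons, and O7-C3 breaks between the vinyloxy oxygen and the acetal carbon. The reacting atoms form a ring of six atoms at the transition state, with the boat shape.

In the order reactant end of the path, transition state, product end, the bonds that change have these Wiberg orders (IAO basis, at B3LYP-D3(BJ)/def2-SVP): C5-C6 0.00, 0.23, 1.00; O7-C3 0.90, 0.28, 0.00; C4-O7 1.06, 1.40, 1.91; C3-C1 0.99, 1.30, 1.83; C5-C4 1.88, 1.55, 1.00; C1-C6 1.97, 1.60, 1.03.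

O7-C3 is the bond from the acetal carbon to the oxygen of the vinyl ether, and C5-C6 joins the outer carbon of that vinyl ether to the outer carbon of the vinyl group. In the computed bond orders, among the bonds that form or break the one furthest along at the transition state is O7-C3, which breaks, at 69% of its change in bond order; the one least far along is C5-C6, which forms, at 23%. A synchronicity of 1 would mean that the bonds that form or break (C5-C6 and O7-C3) have all gone through the same share of their change in bond order at the transition state; it is 0.50, and the bonds that only change their order are not counted in it. The same two bonds, one at each end of the two three-atom fragments of the ring, carry the motion across the saddle point: C5-C6 and O7-C3 make up 51% and 49% of the stretching of the two forming and breaking bonds in the transition state's imaginary mode (301i cm-1): the largest shares.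

The IAO charges on the labelled atoms, at B3LYP-D3(BJ)/def2-SVP, in e, at the same three places in the same order: C5 -0.38, -0.37, -0.28; C4 0.06, 0.14, 0.28; O7 -0.36, -0.49, -0.39; C3 0.28, 0.22, 0.06; C1 -0.15, -0.19, -0.22; C6 -0.28, -0.21, -0.23.

O7 is the ether oxygen of the reactant, bonded there to the acetal carbon C3 and to the vinyl carbon C4, and it is the aldehyde oxygen of the product, bonded to C4 alone. For this atom the calculation finds that at the transition state O7 is more negative than at the reactant end of the path, by 0.13 e, and than at the product end, by 0.10 e. As for the place of this oxygen with regard to the two bonds of the ring that form or break, the bond furthest along, O7-C3, ends at O7. The trimethylsilyloxy group stays on C3 throughout, and the passage of the acetal through the boat-shaped ring of six atoms has a barrier in electronic energy above the reactant at its lowest located minimum at ωB97M-V/def2-TZVP//B3LYP-D3(BJ)/def2-SVP in the gas phase that comes to 30.7 kcal/mol.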